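I begin with what is drawn. The amino member is `N[C:3](O)=[O:5].C[CH:1](C)[CH3:7]>>C[C:1](C)=[CH2:7].N[CH:3](O)[OH:5]`. The methyl member is `C[C:3](O)=[O:5].C[CH:1](C)[CH3:7]>>C[C:1](C)=[CH2:7].C[CH:3](O)[OH:5]`. The hydrocarbon partner, `C[CH:1](C)[CH3:7]`, is the same in both. C1 bears H1 and is bonded to C7, and C7 bears H7. The acid partner is `N[C:3](=[O:5])O` in one member and `C[C:3](=[O:5])O` in the other. C3 is double-bonded to O5 and bears a hydroxyl group in both. The one thing that varies is the other group on C3: amino or methyl.

Where does that group sit? It sits directly on a reacting atom. Reading reactants against products, H1-C3 forms and H7-O5 forms. C1-H1 breaks and C7-H7 breaks. C1-C7 rises to a double bond, and C3-O5 drops to a single bond. The reacting atoms make a ring of six at the saddle point.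

What would one expect from the structures alone? The forecaster reasoned that the willingness of C3 to accept H1 as hydride should matter above all else. It reasoned that the nitrogen lone pair would be delocalised into the carbonyl group, so that C3 would carry less positive character in the amino member. The forecaster thought that this delocalisation would be given up as C3 pyramidalises, a price the methyl member would not pay. It reasoned that the methyl group should donate only weakly. The forecaster argued that the amino product would likewise have given up this stabilisation. It expected the greater basicity of O5 in the amino member to help only slightly. The forecaster concluded that the methyl member should have the lower barrier.

Now I need energies, and I fix the convention: unless something else is named, an energy here is an electronic energy at B3LYP-D3/TZVP in the gas phase, and a barrier is counted from the separate reactants, each as the data set optimised it on its own. The energies are the RGD1 data set's own, at B3LYP-D3/TZVP; the set assigned each saddle point to its reaction with a trained classifier and reports no path followed from any of them at a DFT level; bond orders and charges are ours, at B3LYP-D3(BJ)/def2-SVP on the data set's geometries. The calculation gives the difference plainly: the barrier in electronic energy at B3LYP-D3/TZVP in the gas phase (above the separate reactants, each as the data set optimised it on its own) of the amino member lies 8.2 kcal/mol above that of the methyl member. On which member: the blind forecast that the methyl member would have the lower barrier holds: the barrier in electronic energy at B3LYP-D3/TZVP in the gas phase (above the separate reactants, each as the data set optimised it on its own) for the amino member, 60.7 kcal/mol, is higher than that for the methyl member, 52.5 kcal/mol. On the size of the gap: the blind forecast of 4.0 kcal/mol for the gap by which the methyl member would lie below the other, both barriers taken in electronic energy at B3LYP-D3/TZVP in the gas phase (above the separate reactants, each as the data set optimised it on its own), came out 4.2 kcal/mol too small.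

Next I look at each saddle point. A note on terms: bond orders are Wiberg bond orders in the IAO basis and charges are IAO charges, at B3LYP-D3(BJ)/def2-SVP on the data set's geometries. The group stands on C3. I ask about H1-C3 against the other forming bond. In the amino member, at the transition state of the amino member, H7-O5 is less advanced than H1-C3, and H1-C3 is further along than C7-H7 at the transition state of the amino member. For the bonds of H7, at the transition state of the amino member, C7-H7 and H7-O5 are about equally far along. I turn to the methyl member, where H1-C3 is further along than H7-O5 at the transition state of the methyl member, and at the transition state of the methyl member, H1-C3 is further along than C7-H7. For H7 there, at the transition state of the methyl member, C7-H7 and H7-O5 are about equally far along. On position, the transition state is central in both members.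

Then the charge on the substituted atom: the charge on C3 at the transition state of the methyl member, 0.37 e, is more negative than that at the transition state of the amino member, 0.44 e. By this measure, the forecaster's expectation of a less positive C3 in the amino member does not hold at the transition state. For the rest, the two members are about the same in the mean share of their change in bond order that the four forming and breaking bonds have made, the charge on H1, the charge on C1, the charge on C7, the charge on H7, the charge on O5 and the synchronicity, all at the transition state. Finally the two product sides: the reaction energy in electronic energy at B3LYP-D3/TZVP in the gas phase (between the molecules of the two sides, each as the data set optimised it on its own) for the amino member, 29.9 kcal/mol, is higher than that for the methyl member, 26.1 kcal/mol.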